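Before anything happens, look at which groups sit on the reacting atoms: `c1ccc([N+:9](=[CH2:8])[O-:5])cc1.C[C:2]#[C:1]C=O>>C[C:2]1=[C:1](C=O)[CH2:8][N:9](c2ccccc2)[O:5]1`. C8 is a bare methylene end, bound doubly to N9. N9 carries the phenyl ring and O5, and O5 holds the formal negative charge. On the other partner C1 bears the aldehyde group and C2 bears a methyl group, with a triple bond between them.

The step drawn here, read from left to right, is a 1,3-dipolar cycloaddition of a nitrone to an alkyne.

Which bonds change? C8-C1 forms, O5-C2 forms, and C8-N9 drops to a single bond. What do you get? A ring of five atoms, C1, C2, O5, N9 and C8, in which C1-C2 is drawn double.

What would you predict from these structures alone? The forecaster reasoned that the triple bond would have to bend both substituents out of line. The forecaster argued that the aldehyde should narrow the frontier gap, and it judged the phenyl-bearing nitrone fairly reactive. The forecaster reasoned that turning pi bonds into two sigma bonds should make the step strongly exothermic. The forecaster judged that the weak nitrogen-oxygen bond should take some of that back, and it reasoned that the conjugated aldehyde should partly compensate.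

Now for energies: unless the sentence names something else, read every energy as electronic energy at ωB97M-V/def2-TZVP on geometries from B3LYP-D3(BJ)/def2-SVP in the gas phase and every barrier as measured from the separated molecules. How high is the climb? The calculation gives a 6.1 kcal/mol barrier above the separated molecules, in electronic energy at ωB97M-V/def2-TZVP//B3LYP-D3(BJ)/def2-SVP in the gas phase. The blind forecast of 14.0 kcal/mol for the barrier in electronic energy above the separated molecules at ωB97M-V/def2-TZVP//B3LYP-D3(BJ)/def2-SVP in the gas phase turned out 7.9 kcal/mol too high.

That is only the bare electronic energy, so walk on through the other kinds. Next in line comes a 7.3 kcal/mol barrier above the separated molecules, in electronic energy with zero-point energy at ωB97M-V/def2-TZVP//B3LYP-D3(BJ)/def2-SVP in the gas phase. One kind further you reach a 6.8 kcal/mol barrier above the separated molecules, in enthalpy at ωB97M-V/def2-TZVP//B3LYP-D3(BJ)/def2-SVP in the gas phase. And with free energy? There you read a 20.1 kcal/mol barrier above the separated molecules, in free energy (harmonic, 1 atm) at ωB97M-V/def2-TZVP//B3LYP-D3(BJ)/def2-SVP in the gas phase.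

The treatment of low modes after Grimme gives each vibration an entropy between that of a harmonic oscillator and that of a free rotor, closer to the rotor the softer the vibration, while zero-point energy and enthalpy stay harmonic. With that treatment the saddle point stands at a 20.7 kcal/mol barrier above the separated molecules, in free energy (low modes after Grimme, 1 atm) at ωB97M-V/def2-TZVP//B3LYP-D3(BJ)/def2-SVP in the gas phase.

What about the standard state? The harmonic count gives an 18.2 kcal/mol barrier above the separated molecules, in free energy (harmonic, 1 M) at ωB97M-V/def2-TZVP//B3LYP-D3(BJ)/def2-SVP in the gas phase, and the Grimme count gives an 18.8 kcal/mol barrier above the separated molecules, in free energy (low modes after Grimme, 1 M) at ωB97M-V/def2-TZVP//B3LYP-D3(BJ)/def2-SVP in the gas phase.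

Where else can you start the count? The two partners can meet in a complex, and from there the calculation finds a 14.1 kcal/mol barrier above the complex of the two partners, in electronic energy at ωB97M-V/def2-TZVP//B3LYP-D3(BJ)/def2-SVP in the gas phase. Free energy from that zero comes to a 15.9 kcal/mol barrier above the complex of the two partners, in free energy (harmonic, 1 M) at ωB97M-V/def2-TZVP//B3LYP-D3(BJ)/def2-SVP in the gas phase.

How far apart do the two zeros lie with the method used for the geometries? Counted from the complex of the two partners the barrier in electronic energy at B3LYP-D3(BJ)/def2-SVP in the gas phase is 11.4 kcal/mol higher than counted from the separated molecules. The depth of the complex is no sharp number here: in a double-zeta basis close partners borrow each other's basis functions, and that lowers both the complex and the transition state by a few kcal/mol against the separated molecules.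

Where does the step lead? The step has a reaction energy of -62.2 kcal/mol between the separate, relaxed molecules of the two sides, in electronic energy at ωB97M-V/def2-TZVP//B3LYP-D3(BJ)/def2-SVP in the gas phase. The blind forecast of -41.0 kcal/mol for the reaction energy in electronic energy between the separate, relaxed molecules of the two sides at ωB97M-V/def2-TZVP//B3LYP-D3(BJ)/def2-SVP in the gas phase turned out 21.2 kcal/mol too high. The path shows a reaction energy of -54.2 kcal/mol between the minima at the two ends of the path, in electronic energy at ωB97M-V/def2-TZVP//B3LYP-D3(BJ)/def2-SVP in the gas phase. The geometry method finds a reaction energy of -51.8 kcal/mol between the minima at the two ends of the path, in electronic energy at B3LYP-D3(BJ)/def2-SVP in the gas phase.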